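`O=[C:9]1[CH2:8][C@:6](c2ccccc2)(c2ccncc2)[O:4]1`

A phenyl ring and a pyridine ring, the latter joined through the carbon para to its nitrogen, sit on C6 in the step `O=[C:9]1[CH2:8][C@:6](c2ccccc2)(c2ccncc2)[O:4]1>>O=[C:9]=[O:4].c1ccc([C:6](c2ccncc2)=[CH2:8])cc1`. The step drawn here, read from left to right, is a loss of carbon dioxide from a beta-lactone ([2+2] cycloreversion to an alkene). The reactant `O=[C:9]1[CH2:8][C@:6](c2ccccc2)(c2ccncc2)[O:4]1` is built on a four-membered ring of C6, O4, C9 and C8. C6 bears the phenyl and pyridine rings beside its ring bonds to O4 and C8; with these four different partners it is a stereocentre, drawn with one defined configuration. O4 is the ring oxygen, singly bonded to C6 and to C9. C9 is a carbonyl carbon: it carries a doubly bonded oxygen outside the ring, an atom without a label, and single bonds to O4 and C8. C8 is a methylene carbon with two hydrogens, placed between C6 and C9. The product side holds two separate molecules. The smaller, `O=[C:9]=[O:4]`, is carbon dioxide, with C9 at its centre and O4 as one of its two doubly bonded oxygens. The other, `c1ccc([C:6](c2ccncc2)=[CH2:8])cc1`, is an alkene with C8 as its methylene end and the phenyl and pyridine rings on C6; it has no stereocentre. The C8-C9 bond breaks, and the C6-O4 bond breaks. C8-C6 rises to a double bond, and O4-C9 rises to a double bond. No atoms that stand apart in the reactant become bonded in the products. The comparison is of electronic energies in the gas phase; by reaction energy is meant the difference between the separate, relaxed molecules of the two sides; both levels are run on one set of geometries, from B3LYP-D3(BJ)/def2-SVP. From M06-2X/def2-TZVP to ωB97M-V/def2-TZVP this step's reaction energy goes from -13.2 kcal/mol to -10.7 kcal/mol; the shift is +2.5 kcal/mol. Within the class, over 172 counted steps, the same change of level shifts the reaction energy by +1.9 kcal/mol in the median, by +1.2 kcal/mol to +2.3 kcal/mol in eight of ten; this step, one of those counted, lies over that span. As to a further step of the class, the reaction energy at ωB97M-V/def2-TZVP is estimated as the one at M06-2X/def2-TZVP plus 1.9 kcal/mol, with a margin of 0.7 kcal/mol, that span's farthest reach from its median; such a margin covers the move from one level to the other and says nothing of the error left at the second. Worked on this step, -13.2 kcal/mol plus 1.9 kcal/mol makes -11.3 kcal/mol; at ωB97M-V/def2-TZVP the calculation gives -10.7 kcal/mol; the two values lie 0.6 kcal/mol apart, inside the margin; since the margin is the span's longer side, a step beyond the end nearer the median can still lie inside it.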